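`C[c:4]1nc(N[C@@H]2CCSC2)[n:2][c:8](-[n:11]2[cH:1]cn[c:6]2[CH3:5])[c:3]1[N+:7]([O-])=[O:9]`

On both sides of this step the molecule keeps every bond: the pyrimidine ring with its methyl on C4, the nitro group on C3, the amine link to the sulfur-bearing ring, and the imidazole ring on C8. Start and end are drawn alike, and this is the drawing:

`C[c:4]1nc(N[C@@H]2CCSC2)[n:2][c:8](-[n:11]2[cH:1]cn[c:6]2[CH3:5])[c:3]1[N+:7]([O-])=[O:9]`

Read it from the pyrimidine outward. C8 sits between N2 and C3, and C3 sits between C8 and C4, which puts the nitro group beside the ring methyl. The moving part is N11-C8, the bond from the imidazole nitrogen to the pyrimidine carbon, and the atoms that matter are the ring atoms flanking it. What happens here is the passage of two joined aromatic rings through one plane. Around N11-C8, C1 bears a hydrogen, C6 bears a methyl group, N2 is bare and C3 bears a nitro group. Going through the plane brings C6 past N2 and C1 past C3. A second flat form, C6 beside C3, was left out.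

Before any calculation, the forecaster looked at the positions flanking the bond and saw one of them substituted on each ring. The flat form seemed to pair things well, with the methyl on C6 facing the small N2 and H1 facing the bulky nitro carbon. The methyl against the lone pair looked like a modest cost, eased by splaying of the exterior angles, while H1 against the nitro group looked like the harder contact. That nitro group, already wedged against the methyl on C4, would have to turn almost square to the pyrimidine ring at the barrier, giving up what remained of its conjugation, with a weak attraction between H1 and O9 paying back a little. The electron-poor pyrimidine, gaining some conjugation with N11 when flat, seemed likely to soften things further. Even so, the forecaster judged that the methyl and nitro contacts together would hold the minimum well twisted. The barrier was therefore placed at a moderate height, above that of a lone ortho substituent and far from locked.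

Now the calculation. Read each energy as a gas-phase electronic energy and each barrier as the height above the first minimum; a free energy is named as such. The numbers come from OrbMol v2, a neural network potential that learned from ωB97M-V/def2-TZVPD calculations; only one starting conformer was followed. The passage costs a 3.8 kcal/mol barrier in electronic energy, and the same step comes to 4.2 kcal/mol as a free energy of activation (298 K, low modes after Grimme). The forecast of 5.5 kcal/mol for the barrier was 1.7 kcal/mol too high. Start and end differ by 0.0 kcal/mol in electronic energy and count as level, and in free energy the end lies at -0.1 kcal/mol against the start.

How far does the imidazole ring turn on its way through? At the transition state the twist about N11-C8 comes to 0°; it is about 40° in the form it leaves and about 40° in the form it reaches. On the twist at the start the forecaster said 60°, which is about 20° too wide. The torsion angle C6-N11-C8-C3 is 179° at the transition state. What happens to the bond itself? N11-C8 keeps the value 1.40 Å from start to end. Which contacts mark the passage? H5···N2 at 2.60 Å is the closest contact on its side at the transition state, and at the transition state H1···N7 is down to 2.24 Å. As the imidazole ring swings, the group joined through C3-N7 turns along with it.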